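In `C[N:7]=[N+:9]=[N-:5].CCC(=O)/[CH:4]=[CH:2]\C>>CCC(=O)[C@@H:4]1[N:5]=[N:9][N:7](C)[C@@H:2]1C`, a methyl group sits on N7, the azide nitrogen at the far end from N5, with N9 between them. Across the double bond C2-C4, a methyl group sits on C2 and a carbonyl group bearing an ethyl group sits on C4, the two cis to each other. N7-C2 and N5-C4 form, C2-C4 and N7-N9 drop to single bonds, and a ring of five atoms closes.

As drawn, from left to right, this step is a 1,3-dipolar cycloaddition of an azide to an alkene.

The forecaster reasoned that the carbonyl group would speed the addition by lowering the acceptor orbital of the alkene. It mistook N5 for the most nucleophilic nitrogen, which in an azide is the substituted one, N7, and so reasoned that this help would be weakened, since N5 would bond to C4 and C2 would be the more electrophilic site. The methyl group on C2 was expected to add resistance to N7, which carries its own methyl group. The forecaster concluded that the barrier should stand a little above that of a simple azide and terminal alkene pairing. For the overall energy change, it reasoned that two strong sigma bonds would replace weaker pi bonds, and that the step should be clearly exothermic. It expected the lost conjugation with the carbonyl group to offset some of that gain.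

The transition state is s-cis: the carbonyl oxygen stands on the same side of its bond to C4 as the double bond C2-C4.

What follows is electronic energy at ωB97M-V/def2-TZVP on geometries from B3LYP-D3(BJ)/def2-SVP in the gas phase, with each barrier counted from the separated molecules, wherever nothing else is named. On that count, the calculation finds a 15.9 kcal/mol barrier at ωB97M-V/def2-TZVP//B3LYP-D3(BJ)/def2-SVP in the gas phase, in electronic energy, above the separated molecules. The blind forecast of 22.0 kcal/mol for the barrier in electronic energy above the separated molecules at ωB97M-V/def2-TZVP//B3LYP-D3(BJ)/def2-SVP in the gas phase turned out 6.1 kcal/mol too high.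

Zero-point energy is the vibrational energy that a molecule keeps even in its lowest vibrational state. With that term included, the climb comes to a 17.3 kcal/mol barrier at ωB97M-V/def2-TZVP//B3LYP-D3(BJ)/def2-SVP in the gas phase, in electronic energy with zero-point energy, above the separated molecules. The next kind of energy brings a 16.5 kcal/mol barrier at ωB97M-V/def2-TZVP//B3LYP-D3(BJ)/def2-SVP in the gas phase, in enthalpy, above the separated molecules. Free energy then brings a 30.2 kcal/mol barrier at ωB97M-V/def2-TZVP//B3LYP-D3(BJ)/def2-SVP in the gas phase, in free energy (harmonic, 1 atm), above the separated molecules. The treatment of the low modes yields a 30.5 kcal/mol barrier at ωB97M-V/def2-TZVP//B3LYP-D3(BJ)/def2-SVP in the gas phase, in free energy (low modes after Grimme, 1 atm), above the separated molecules. The change of standard state yields a 28.6 kcal/mol barrier at ωB97M-V/def2-TZVP//B3LYP-D3(BJ)/def2-SVP in the gas phase, in free energy (low modes after Grimme, 1 M), above the separated molecules. At the level of the geometries, going from electronic energy to free energy (low modes after Grimme, 1 M) at B3LYP-D3(BJ)/def2-SVP in the gas phase raises the barrier, counted from the separated molecules, by 12.7 kcal/mol.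

The minimum at the reactant end of the path offers a second zero, the complex of the two partners. From there, the climb is a 22.1 kcal/mol barrier at ωB97M-V/def2-TZVP//B3LYP-D3(BJ)/def2-SVP in the gas phase, in electronic energy, above the complex of the two partners. Its free-energy counterpart is a 24.3 kcal/mol barrier at ωB97M-V/def2-TZVP//B3LYP-D3(BJ)/def2-SVP in the gas phase, in free energy (low modes after Grimme, 1 M), above the complex of the two partners.

The path ends at `CCC(=O)[C@@H]1N=NN(C)[C@@H]1C`. The step has a reaction energy of -24.3 kcal/mol at ωB97M-V/def2-TZVP//B3LYP-D3(BJ)/def2-SVP in the gas phase, in electronic energy, between the minima at the two ends of the path. The separated species have a reaction energy of -31.0 kcal/mol at ωB97M-V/def2-TZVP//B3LYP-D3(BJ)/def2-SVP in the gas phase, in electronic energy, between the separate, relaxed molecules of the two sides. The blind forecast of -26.0 kcal/mol for the reaction energy in electronic energy between the separate, relaxed molecules of the two sides at ωB97M-V/def2-TZVP//B3LYP-D3(BJ)/def2-SVP in the gas phase turned out 5.0 kcal/mol too high.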